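`[F:8][C:6][Cl:5].Cc1ccc([SiH:3](C)C)cc1`

Notes on the carbene step, for later use. On the left, C6 has two neighbours in the drawing, F8 and Cl5, and carries no hydrogen. The other partner has Si3 at its centre. Si3 carries two methyl groups, H3 and a benzene ring, and that ring has a methyl group of its own para to silicon.

The reaction as drawn: `[F:8][C:6][Cl:5].Cc1ccc([SiH:3](C)C)cc1>>Cc1ccc([Si:3](C)(C)[C@H:6]([F:8])[Cl:5])cc1`.

The step drawn here, read from left to right, is an insertion of a singlet carbene into the Si-H bond of a hydrosilane.

Now go through the drawing bond by bond. C6-Si3 forms. C6-H3 forms. Si3-H3 breaks. So H3 moves from silicon to carbon, and silicon takes the carbon as a new neighbour in its place. On the right, C6 has four neighbours: Si3, the former H3, F8 and Cl5. These are four different groups, and the product is drawn with a defined configuration at C6. Si3 also has four neighbours on the right: the two methyl groups, the ring and C6. The ring and its methyl group stay as drawn. All three changing bonds run between C6, Si3 and H3, so those three atoms are the ones to watch.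

Conventions for everything below. For these notes, the setting, unless another is named: electronic energy, B3LYP-D3(BJ)/def2-SVP, the gas phase, with a barrier measured from the complex of the two partners. Also, the bond orders are of Wiberg's kind, in the IAO basis.

Now along the path, starting from the reactant side. Watch the distances from C6 to Si3 and to H3, and the length of Si3-H3. 50% into the stretch of the path in which the bonds change, the electronic energy at B3LYP-D3(BJ)/def2-SVP in the gas phase stands at 5.0 kcal/mol above the complex of the two partners; C6-Si3 is 2.48 Å long (bond order 0.23), C6-H3 is 1.84 Å long (0.23), Si3-H3 is 1.53 Å long (0.68).

Where does the transition state lie? The transition state comes at 61% of the stretch of the path in which the bonds change.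

How high does it stand? The calculation gives a 5.6 kcal/mol barrier in electronic energy above the complex of the two partners at B3LYP-D3(BJ)/def2-SVP in the gas phase. Right beside it comes a 6.3 kcal/mol barrier in electronic energy above the complex of the two partners at ωB97M-V/def2-TZVP//B3LYP-D3(BJ)/def2-SVP in the gas phase.

How far have the three bonds moved at that point? At the transition state the three forming and breaking bonds stand, on average, at 36% of their change in bond order; under 40% counts as early and over 60% as late, so it is early; the per cent of the stretch measures something else, the place on the way. The path runs in one stage.

Next, look at H3, between C6 and Si3. 74% into the stretch of the path in which the bonds change, the electronic energy at B3LYP-D3(BJ)/def2-SVP in the gas phase stands at 3.0 kcal/mol above the complex of the two partners; C6-Si3 is 2.18 Å long (bond order 0.46), C6-H3 is 1.41 Å long (0.60), Si3-H3 is 1.68 Å long (0.33).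

The point at 74% of that stretch is not the path's end: its energy stands 74.5 kcal/mol above the minimum at the product end of the path. The calculation puts the whole step at a -71.5 kcal/mol reaction energy in electronic energy between the minima at the two ends of the path at B3LYP-D3(BJ)/def2-SVP in the gas phase.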